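Which bonds have to be made and broken in `C[C:6](/[CH:2]=[C:4](/c1ccc(Br)cc1)[CH:8]=[CH2:7])=[C:5]=O>>C[C:6]1=[CH:2][C:4](c2ccc(Br)cc2)=[CH:8][CH2:7][C:5]1=O`? C5-C7 is the one bond that forms, between the ketene carbon C5 and the terminal methylene carbon C7, and no bond breaks outright. In the drawn structures, C5-C6 drops to a single bond, C2-C4 drops to a single bond and C8-C7 drops to a single bond, while C6-C2 rises to a double bond and C4-C8 rises to a double bond.

What does the closure leave behind? In the product, C5, C6, C2, C4, C8 and C7 make up a six-membered ring, with the oxygen on C5, the methyl group on C6 and the bromophenyl group on C4. The step drawn here, read from left to right, is a six-electron ring closure of a dienylketene to a cyclohexa-2,4-dienone.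

Where was the saddle point of this closure found? The saddle point and the minima on both sides were optimised at B3LYP-D3(BJ)/def2-SVP, and every other level here is a single point on those geometries. What follows is electronic energy at B3LYP-D3(BJ)/def2-SVP in the gas phase wherever nothing else is named, with each barrier counted from the minimum at the reactant end of the path.

What happens to the barrier from one level to the next? Begin with a level that has another basis set and no dispersion term. In electronic energy in the gas phase, the change from B3LYP-D3(BJ)/def2-SVP to B3LYP/6-31G(d)//B3LYP-D3(BJ)/def2-SVP moves the barrier, counted from the minimum at the reactant end of the path, by 0.3 kcal/mol, which counts as about the same. Now return to the basis set of the geometry's own level and take away the dispersion term alone. At B3LYP-D3(BJ)/def2-SVP, in electronic energy, the D3(BJ) dispersion term moves the barrier, counted from the minimum at the reactant end of the path, by 0.6 kcal/mol, which counts as about the same. Next, the dispersion term stays and the basis set is another one. In electronic energy in the gas phase, the change from B3LYP-D3(BJ)/def2-SVP to B3LYP-D3(BJ)/def2-TZVP//B3LYP-D3(BJ)/def2-SVP moves the barrier, counted from the minimum at the reactant end of the path, by 0.9 kcal/mol, which counts as about the same. The remaining level has another functional as well as that basis set. In electronic energy in the gas phase, the change from B3LYP-D3(BJ)/def2-SVP to M06-2X/def2-TZVP//B3LYP-D3(BJ)/def2-SVP raises the barrier, counted from the minimum at the reactant end of the path, by 3.9 kcal/mol.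

How high, then, is the barrier itself at each level? On the geometries optimised at B3LYP-D3(BJ)/def2-SVP, the saddle point's and those of the minima on both sides, the barrier in electronic energy above the minimum at the reactant end of the path in the gas phase comes to 6.4 kcal/mol at B3LYP-D3(BJ)/def2-SVP, 6.7 kcal/mol at B3LYP/6-31G(d), 7.0 kcal/mol at B3LYP/def2-SVP, 7.3 kcal/mol at B3LYP-D3(BJ)/def2-TZVP and 10.3 kcal/mol at M06-2X/def2-TZVP.

How far apart do the two ends of the path lie, with the new ring closed? The step carries a -33.1 kcal/mol reaction energy in electronic energy between the minima at the two ends of the path at B3LYP-D3(BJ)/def2-SVP in the gas phase. Beside it stands a -33.4 kcal/mol reaction energy in electronic energy between the minima at the two ends of the path at B3LYP/6-31G(d)//B3LYP-D3(BJ)/def2-SVP in the gas phase, and next comes a -33.0 kcal/mol reaction energy in electronic energy between the minima at the two ends of the path at B3LYP/def2-SVP//B3LYP-D3(BJ)/def2-SVP in the gas phase. The calculation then has a -30.2 kcal/mol reaction energy in electronic energy between the minima at the two ends of the path at B3LYP-D3(BJ)/def2-TZVP//B3LYP-D3(BJ)/def2-SVP in the gas phase. The sequence closes with a -31.5 kcal/mol reaction energy in electronic energy between the minima at the two ends of the path at M06-2X/def2-TZVP//B3LYP-D3(BJ)/def2-SVP in the gas phase.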